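Begin at the reactant end of the path, before any bond has started to change, and write the reaction out with its labels: `O=c1o[c:4](C(F)(F)F)[cH:9][cH:1][cH:3]1.OC[C:8]#[CH:2]>>O=C1O[C@@:4]2(C(F)(F)F)[CH:9]=[CH:1][C@@H:3]1[CH:2]=[C:8]2CO`. The step drawn here, read from left to right, is a Diels-Alder reaction of a 2-pyrone with an alkyne.

What do you have on the left? The pyrone `O=c1o[c:4](C(F)(F)F)[cH:9][cH:1][cH:3]1` is a six-membered ring of five carbons and one oxygen. Walk round it from the carbonyl carbon, which carries no label: you pass the ring oxygen, then C4, C9, C1 and C3, and C3 is bonded to the carbonyl carbon again. Draw this ring with double bonds at C3-C1 and C9-C4. What does each atom carry? C4 bears the trifluoromethyl group, and C9, C1 and C3 each bear one hydrogen. Look at the neighbours too: C4 has the ring oxygen beside it, and C3 has the carbonyl carbon.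

And the partner? The alkyne `OC[C:8]#[CH:2]` has its triple bond between C2 and C8. C2 is the end of the chain and bears one hydrogen. C8 bears the hydroxymethyl group.

Which atoms meet? C3 and C4 are the two ends of the stretch C3, C1, C9, C4 in the pyrone, and C2 and C8 are the two alkyne carbons. C3-C2 forms, and C4-C8 forms. Two bonds form, and the drawing shows none that breaks. Note what each new bond joins. C4-C8 links the carbon with the trifluoromethyl group to the carbon with the hydroxymethyl group. C3-C2 links the carbon beside the carbonyl group to the alkyne carbon with the hydrogen.

What becomes of the bonds already there? C3-C1 drops to a single bond, C9-C4 drops to a single bond, and C1-C9 rises to a double bond. C2-C8, a triple bond in the alkyne, stands as a double bond in the product.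

Now read the right-hand side, `O=C1O[C@@:4]2(C(F)(F)F)[CH:9]=[CH:1][C@@H:3]1[CH:2]=[C:8]2CO`. Three bridges of two atoms each link C3 and C4: the carbonyl carbon with the ring oxygen, then C1 with C9, then C2 with C8. C4 now bears the ring oxygen, the trifluoromethyl group, C9 and C8. C3 bears the carbonyl carbon, C1, C2 and its hydrogen.

How far a bond has come means the share that it has made of its change in Wiberg bond order between the path's two ends; energies are electronic, at B3LYP-D3(BJ)/def2-SVP, in the gas phase, counted from the complex of the two partners. 26.3 kcal/mol up to the saddle point, -31.6 kcal/mol from end to end of the path. At the saddle point C3-C2 measures 2.17 Å (bond order 0.35) and C4-C8 measures 2.33 Å (bond order 0.30). At the saddle point the two forming bonds have come 33% of their way on the mean; its class, 375 steps computed alike, has a median of 33%, with eight of ten from 31% to 34%: this step lies at that median. Cut in two at their median reaction energy, -32.2 kcal/mol, these steps part so: the more downhill half has its saddle points at a median of 32%, the other half at 34%: in this class the bonds have come less far at the saddle points of the more downhill steps; this step is of the less downhill half. Beside two other classes computed alike, from the most downhill on, each with its median reaction energy and the median of how far the bonds have come at its saddle points: a 1,3-dipolar cycloaddition of a nitrile sulfide to an alkene, 789 steps: -35.1 kcal/mol, 27%; this step's class, 375 steps: -32.2 kcal/mol, 33%; a cheletropic loss of sulfur dioxide from a 3-sulfolene to a diene, 495 steps: +1.0 kcal/mol, 54%. Within 2 points of the median of this step's class: there lie eight of ten or more of its steps, and so much a next step of the class has to allow for; less far the more downhill that next step is. At the more reliable ωB97M-V/def2-TZVP the median reaction energy for the 1,3-dipolar cycloaddition of a nitrile sulfide to an alkene would be about -45 kcal/mol in place of -35.1 kcal/mol. At ωB97M-V/def2-TZVP the median reaction energy for the cheletropic loss of sulfur dioxide from a 3-sulfolene to a diene would be about +14 kcal/mol in place of +1.0 kcal/mol.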